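The forecaster could see the drawn structures and the bonds that change, and could see no number of the calculation. The reaction as drawn is `N#Cc1cccc([N:4]=[N+:6]=[N-:8])c1.N#C[C:2]#[C:3]C#N>>N#Cc1cccc(-[n:4]2[n:6][n:8][c:3](C#N)[c:2]2C#N)c1`. The step drawn here, read from left to right, is a 1,3-dipolar cycloaddition of an azide to an alkyne. Partner A is `N#Cc1cccc([N:4]=[N+:6]=[N-:8])c1`, which bears N4, N6 and N8, and partner B is `N#C[C:2]#[C:3]C#N`, which bears C2 and C3.

Some things can be read straight off the drawing. N4 carries the aryl ring, whose cyano group stands meta to it, and N8 is the terminal nitrogen of the azide. C2 and C3 are the two carbons of the triple bond, and each of them bears a cyano group. N4-C2 and N8-C3 form, so a triazole ring closes.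

What barrier should this pair of molecules have? The forecaster reasoned that the two cyano groups would make partner B a very electron-poor alkyne. It thought that they should lower the acceptor orbital of the triple bond. The forecaster judged that partner A should still act as a reasonable donor through N8. It concluded that this electronic bias should pull the barrier down from that of a plain phenyl azide with an unactivated alkyne.

How long should the two forming bonds be? The forecaster mistook N8 for the more nucleophilic end, which in an azide is the substituted nitrogen, here N4. It expected N8-C3 to be the shorter bond at the transition state. It expected N4-C2 to stay longer, with the aryl group on N4 in the way.

What should the transition state look like? The forecaster reasoned that making a triazole from a high-energy alkyne and an azide should be strongly exothermic. It concluded that the transition state should lie early, with both bonds still long.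

Now the calculation. It locates a saddle point with a single imaginary frequency of 403i cm-1. How long are the two forming bonds there? The optimised structure has N4-C2 at 2.13 Å at the transition state. The forecast of 2.30 Å for N4-C2 proved 0.17 Å too long. At the terminal nitrogen stands N8-C3 at 2.15 Å. The forecast of 2.15 Å for N8-C3 proved exactly right, which counts as a hit.

In what follows, charges are IAO charges and bond orders are Wiberg bond orders in the IAO basis, at B3LYP-D3(BJ)/def2-SVP. How far have the two bonds come? The finished ring has N4-C2 at 1.37 Å at the product end of the path and N8-C3 at 1.36 Å. The saddle point carries a bond order of 0.30 for N4-C2 at the transition state and a bond order of 0.31 for N8-C3. Inside the azide and the alkyne, the computed structure has a bond order of 2.16 for N6-N8 and a bond order of 2.22 for C2-C3. On average the two forming bonds stand at 24% of their change in bond order. The blind forecast that the transition state would be early holds: this is an early transition state.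

Do the two forming bonds keep pace with each other? Along the path N8-C3 and N4-C2 change together, with a synchronicity of 0.98 at the transition state. In the motion across the saddle point, N4-C2 makes up 38% of the stretching of the two forming bonds in the imaginary mode, and N8-C3 makes up 62% of the stretching of the two forming bonds in the imaginary mode. What does the path look like between its ends? The path has a single stage.

Which way does charge run between the partners? Among the frontier orbitals, the gap from the HOMO of partner B to the LUMO of partner A at B3LYP-D3(BJ)/def2-SVP, 7.2 eV, is larger than the gap from the HOMO of partner A to the LUMO of partner B at B3LYP-D3(BJ)/def2-SVP, 3.6 eV. As for the charge itself, partner A has given up 0.14 e of charge at the transition state, and partner B has taken up 0.14 e of charge at the transition state.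

What does it cost to bring the partners into this shape? The setting, unless another is named: electronic energy, ωB97X-D/def2-TZVP//B3LYP-D3(BJ)/def2-SVP, the gas phase, with a barrier measured from the complex of the two partners. The saddle point comes with an 18.9 kcal/mol barrier above the complex of the two partners, in electronic energy at B3LYP-D3(BJ)/def2-SVP in the gas phase. Part by part, the 17.9 kcal/mol of electronic energy to distort partner A, the 12.8 kcal/mol of electronic energy to distort partner B and the electronic interaction energy of -16.9 kcal/mol between them add up to the barrier of 13.8 kcal/mol in electronic energy above the separated molecules at B3LYP-D3(BJ)/def2-SVP in the gas phase. The depth of the complex is no sharp number here: in a double-zeta basis close partners borrow each other's basis functions, and that lowers both the complex and the transition state by a few kcal/mol against the separated molecules.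

What lies at the far end of the path? The computed profile closes with a reaction energy of -63.6 kcal/mol between the minima at the two ends of the path, in electronic energy at ωB97X-D/def2-TZVP//B3LYP-D3(BJ)/def2-SVP in the gas phase.

Does a continuum medium shift the climb? The barrier, counted from the separated molecules, falls by 1.2 kcal/mol on the way from the gas phase into the SMD (solvation model based on density) continuum model of acetonitrile, at B3LYP-D3(BJ)/def2-SVP, in electronic energy. In the other medium, the barrier, counted from the separated molecules, moves by 0.6 kcal/mol on the way from the gas phase into the SMD (solvation model based on density) continuum model of toluene, at B3LYP-D3(BJ)/def2-SVP, in electronic energy: the two values count as about the same.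

How high is the climb from the complex of the two partners? The climb comes out as a 22.9 kcal/mol barrier above the complex of the two partners, in electronic energy at ωB97X-D/def2-TZVP//B3LYP-D3(BJ)/def2-SVP in the gas phase. The blind forecast of 21.0 kcal/mol for the barrier in electronic energy above the complex of the two partners at ωB97X-D/def2-TZVP//B3LYP-D3(BJ)/def2-SVP in the gas phase proved 1.9 kcal/mol too low, which counts as a hit.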